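What can be trusted before any energy is known? Only the drawing, so begin there: `C/[N+:2]([CH2-:3])=[CH:1]\[C:4](C)=[O:9].C[C:6]#[C:10]c1ncco1>>C[N:2]1[CH2:3][C:10](c2ncco2)=[C:6](C)[C@H:1]1[C:4](C)=[O:9]`. In `[CH2-:3]/[N+:2](C)=[CH:1]/[C:4](C)=[O:9]`, N2 links C1, which carries an acetyl group, to C3, a bare methylene end. The other partner, `C[C:6]#[C:10]c1ncco1`, has a methyl group on C6 and an oxazol-2-yl ring directly on C10. The second member replaces this partner with `C[C:6]#[C:10]CC#N`, where C10 carries a cyanomethyl group. Two bonds form in each member, C1-C6 and C3-C10. The one change therefore sits on an atom that gains a bond.

What should that change do to the barrier? From the structures one would expect the cyanomethyl group to have a weak effect, with a saturated carbon holding its cyano group out of conjugation with the triple bond. The forecaster reasoned that the oxazol-2-yl ring would be conjugated with the triple bond and would make the alkyne a better acceptor. It reasoned that negative character developing at C10 would spread into that ring. The forecaster expected the oxazol-2-yl member to have the lower barrier and put a size on the gap.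

What follows is electronic energy at ωB97M-V/def2-TZVP on geometries from B3LYP-D3(BJ)/def2-SVP in the gas phase, with each barrier counted from the complex of the two partners, wherever nothing else is named. The blind forecast that the oxazol-2-yl member would have the lower barrier holds: the barrier in electronic energy above the complex of the two partners at ωB97M-V/def2-TZVP//B3LYP-D3(BJ)/def2-SVP in the gas phase for the cyanomethyl member, 13.2 kcal/mol, is higher than that for the oxazol-2-yl member, 10.3 kcal/mol. What separates the two members, stated directly? The barrier in electronic energy above the complex of the two partners at ωB97M-V/def2-TZVP//B3LYP-D3(BJ)/def2-SVP in the gas phase of the oxazol-2-yl member lies 2.9 kcal/mol below that of the cyanomethyl member. Now the size: the blind forecast of 3.5 kcal/mol for the gap by which the oxazol-2-yl member would lie below the other, both barriers taken in electronic energy above the complex of the two partners at ωB97M-V/def2-TZVP//B3LYP-D3(BJ)/def2-SVP in the gas phase, came out 0.6 kcal/mol too large, which counts as a hit.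

That leaves the transition states to examine. The varied group sits on C10. The bond to ask about next is C3-C10. The oxazol-2-yl member shows a C3-C10 distance of 2.30 Å at the transition state of the oxazol-2-yl member. The cyanomethyl member shows a C3-C10 distance of 2.27 Å at the transition state of the cyanomethyl member.

What of C1-C6, and how far has each bond come? The bond orders are of Wiberg's kind, in the IAO basis, at B3LYP-D3(BJ)/def2-SVP. The two members are about the same in the C1-C6 distance, the share of its change in bond order that C1-C6 has made and the share of its change in bond order that C3-C10 has made, all at the transition state. Within the oxazol-2-yl member, C1-C6 at the transition state of the oxazol-2-yl member, 2.54 Å, is longer than C3-C10, 2.30 Å. C1-C6 at the transition state of the cyanomethyl member, 2.53 Å, is longer than C3-C10, 2.27 Å. And the place of the saddle point on the path? The transition state is early in both members.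

Where does the step end? The reaction energy in electronic energy between the minima at the two ends of the path at ωB97M-V/def2-TZVP//B3LYP-D3(BJ)/def2-SVP in the gas phase for the cyanomethyl member, -62.2 kcal/mol, is higher than that for the oxazol-2-yl member, -64.3 kcal/mol.

One check remains: how far does the separation hang on the method? The oxazol-2-yl member has a 10.3 kcal/mol barrier in electronic energy above the complex of the two partners at B3LYP-D3(BJ)/def2-SVP in the gas phase for the oxazol-2-yl member. The cyanomethyl member has a 12.3 kcal/mol barrier in electronic energy above the complex of the two partners at B3LYP-D3(BJ)/def2-SVP in the gas phase for the cyanomethyl member.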